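`CCO/[C:4]([C:7](CC)=[O:5])=[C:3](\C)[O:6][C:2](C)=O`

The acetyl group starts on O6 and ends on O5, and the drawn structures show what stands around that move. O6 sits on C3, which also carries a methyl group. O5 sits on C7, which also carries an ethyl group. C3 and C7 are both bonded to C4, and C4 is the position that varies: it bears an ethoxy group in `CCO/[C:4]([C:7](=[O:5])CC)=[C:3](\C)[O:6][C:2](C)=O` and a fluorine atom in `CC[C:7](=[O:5])/[C:4](F)=[C:3](/C)[O:6][C:2](C)=O`. In the same step O5-C2 forms and O6-C2 breaks. C3-O6 rises to a double bond and O5-C7 drops to a single bond, C7-C4 rises to a double bond and C4-C3 drops to a single bond. C4 forms no new bond and breaks none; only the orders of its bonds to C3 and C7 change.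

What has to be known? How high is each barrier, what happens at C2 in each member, and where does the step end? Energies first: energies are given in electronic energy at ωB97M-V/def2-TZVP//B3LYP-D3(BJ)/def2-SVP in the gas phase, unless something else is named, and a barrier is counted from the reactant at its lowest located minimum. In the calculation, from the ethoxy member to the fluoro member the barrier in electronic energy above the reactant at its lowest located minimum at ωB97M-V/def2-TZVP//B3LYP-D3(BJ)/def2-SVP in the gas phase goes up by 1.6 kcal/mol, from 16.4 kcal/mol to 18.0 kcal/mol.

A pair of barriers leaves the saddle point itself unexamined. C2 is the atom in transit, and the incoming oxygen is the place to start: how long is its bond there? In the optimised structures, O5-C2 at the transition state of the ethoxy member, 1.72 Å, is shorter than that bond at the transition state of the fluoro member, 1.76 Å. And the outgoing bond? Computed in the same structures, O6-C2 at the transition state of the ethoxy member, 1.71 Å, is shorter than that bond at the transition state of the fluoro member, 1.76 Å.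

How do the two lengths stand within each member? The geometries have O5-C2 at the transition state of the ethoxy member, 1.72 Å, and O6-C2, 1.71 Å, are about the same, and O5-C2 at the transition state of the fluoro member, 1.76 Å, and O6-C2, 1.76 Å, are about the same.

Lengths are one measure, and a sceptic wants a second: the bond orders are of Wiberg's kind, in the IAO basis, at B3LYP-D3(BJ)/def2-SVP. In bond order, at the transition state of the ethoxy member, O6-C2 and O5-C2 are about equally far along.

How far have the two bonds come across each member, and how evenly? On the computed bond orders, the mean share of their change in bond order that the two forming and breaking bonds have made at the transition state of the ethoxy member, 49%, and that at the transition state of the fluoro member, 50%, are about the same. For evenness, the synchronicity at the transition state of the fluoro member, 0.93, is smaller than that at the transition state of the ethoxy member, 0.99.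

Where on the path does the saddle point lie? In the calculation, the transition state is central in both members.

And where does the step end? The calculation finds that the reaction energy in electronic energy between the separate, relaxed molecules of the two sides at ωB97M-V/def2-TZVP//B3LYP-D3(BJ)/def2-SVP in the gas phase for the ethoxy member, 0.6 kcal/mol, and that for the fluoro member, 0.4 kcal/mol, are about the same.

What of the energies from the method that supplied the geometries? The barrier in electronic energy above the reactant at its lowest located minimum at B3LYP-D3(BJ)/def2-SVP in the gas phase for the ethoxy member, 14.0 kcal/mol, is lower than that for the fluoro member, 15.8 kcal/mol.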